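`COC[C:6]1=[C:8](c2ccccc2)[O:9][C:10](=[O:1])[C:2]1=[O:4]`

You have two bonds to break here, O9-C10 and C10-C2, and you can find them in the reaction as drawn: `COC[C:6]1=[C:8](c2ccccc2)[O:9][C:10](=[O:1])[C:2]1=[O:4]>>COC[C:6]([C:8](c1ccccc1)=[O:9])=[C:2]=[O:4].[C-:10]#[O+:1]`. The step drawn here, read from left to right, is a loss of carbon monoxide from a furan-2,3-dione to an alpha-oxoketene.

What are you looking at on the left? A five-membered ring of four carbons and one oxygen: C6, C8, O9, C10 and C2 in turn, with C2 joined back to C6. C6 and C8 share the ring's carbon-carbon double bond. C6 carries a methoxymethyl group, and C8 carries a phenyl group. O9 links C8 to C10. C10 and C2 are neighbours in the ring, and each bears a doubly bound oxygen outside it: O1 on C10, O4 on C2.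

What does cutting O9-C10 and C10-C2 do? It takes C10 out of the ring with O1 still on it, and the ring is open. No pair of separate atoms becomes bonded: every other change lies on a pair already joined. What happens to those pairs? O9-C8 rises to a double bond, C6-C8 drops to a single bond, and C2-C6 rises to a double bond. C10-O1 rises to a triple bond, and that pair departs as carbon monoxide, drawn with a formal negative charge on C10 and a formal positive charge on O1. In the open-chain product, C2 now bears two double bonds, to C6 and to O4, and C8 is a ketone carbon holding O9 and the phenyl group.

Barriers from the reactant at its lowest located minimum, in electronic energy, in the gas phase, on geometries optimised at B3LYP-D3(BJ)/def2-SVP. At B3LYP-D3(BJ)/def2-SVP this step's barrier is 33.7 kcal/mol, at B3LYP-D3(BJ)/def2-TZVP 29.8 kcal/mol: a move by -3.9 kcal/mol. That move has a median of -3.4 kcal/mol in its class (219 steps computed alike) and runs from -4.3 kcal/mol to -2.9 kcal/mol in eight of ten: this step lies inside that span. A next step of this class computed alike: its barrier at B3LYP-D3(BJ)/def2-SVP plus the class's median, give or take 0.9 kcal/mol, is what to expect at B3LYP-D3(BJ)/def2-TZVP: it held in eight of ten or more of these steps. Tried on this step: 30.3 kcal/mol expected, 29.8 kcal/mol found at B3LYP-D3(BJ)/def2-TZVP: off by 0.5 kcal/mol, inside the allowance.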